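`C/[N:3]=[N+:6](\C)[N-:5]C(=O)C(F)F.C[C:7]#[CH:4]`

Making and breaking in this step run through N3, N6, N5, C4 and C7, as the reaction drawn shows: `C/[N:3]=[N+:6](\C)[N-:5]C(=O)C(F)F.C[C:7]#[CH:4]>>C[N:3]1[N:6](C)[N:5](C(=O)C(F)F)[C:7](C)=[CH:4]1`. The step drawn here, read from left to right, is a 1,3-dipolar cycloaddition of an azimine to an alkyne.

The azimine is an open chain of three nitrogens, N3, N6 and N5, in that order. N3 carries a methyl group and is double-bonded to N6. N6, the middle nitrogen of the chain, carries a second methyl group and the formal positive charge. N5, at the other end, carries the formal negative charge and an acyl group. The carbonyl carbon of that group is bonded to N5, and the carbon next to it holds two fluorines and one hydrogen: a difluoroacetyl group. The alkyne is propyne. Its triple bond joins C4 and C7. C4 is the terminal carbon and holds one hydrogen, and C7 is the inner carbon and holds a methyl group.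

Two bonds have to be made, each from an end of the nitrogen chain to an end of the alkyne. N3-C4 forms between the methylated end nitrogen and the terminal carbon. N5-C7 forms between the acylated end nitrogen and the methyl-bearing carbon. Nothing has to be cut outright: every pair of atoms bonded on the left is still bonded on the right. N3-N6 drops to a single bond, and C4-C7 drops to a double bond. N6-N5 is drawn as a single bond on both sides of the arrow.

New in the product is a neutral five-membered ring of three nitrogens and two carbons. N3 and N6 each bear a methyl group, N5 bears the acyl group, and the ring's carbon-carbon double bond carries the methyl group on C7 and the hydrogen on C4.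

Gas phase, electronic energies, barriers from the separated molecules; the geometries come from B3LYP-D3(BJ)/def2-SVP. At B3LYP/def2-SVP this step's barrier is 13.8 kcal/mol, at B3LYP-D3(BJ)/def2-SVP 5.5 kcal/mol: a move by -8.3 kcal/mol. The 255 steps of its class computed alike show -8.8 kcal/mol in the median for that change, eight of ten between -10.2 kcal/mol and -7.4 kcal/mol: this step lies inside that span. In eight of ten or more of these steps the class's median, added to the barrier at B3LYP/def2-SVP, gave the barrier at B3LYP-D3(BJ)/def2-SVP to within 1.4 kcal/mol: on a next step of the class computed alike allow for that much. On this step itself 13.8 kcal/mol with the median added gives 5.0 kcal/mol, 0.5 kcal/mol from the 5.5 kcal/mol at B3LYP-D3(BJ)/def2-SVP: within that allowance. With the geometries unchanged, a better level, ωB97M-V/def2-TZVP, gives this step a barrier of 12.6 kcal/mol.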